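A: The problem as set. Take the step `N[N:6](O)[C:4](=O)[O:7][CH3:5]>>N[N:6](O)[CH3:5].O=[C:4]=[O:7]`, in which carbon dioxide leaves a methyl carbamate. How high is the barrier above the reactant, and what kind of transition state is it in position?

The RGD1 data set gives the saddle point and the energies: electronic energies at B3LYP-D3/TZVP in the gas phase, each side as the set optimised it, each molecule on its own. Ours, on the set's geometries, are the bond orders (Wiberg, IAO basis) and the IAO charges, at B3LYP-D3(BJ)/def2-SVP. The set assigned the saddle point to this reaction with a trained classifier, and it reports no path followed from it at a DFT level.

B: Which bonds change?

A: Reading the drawn structures: C5-N6 forms, C5-O7 breaks and N6-C4 breaks. The atoms N6, C4, O7 and C5 make a ring of four at the saddle point, and the methyl group goes from oxygen to nitrogen.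

B: What would one expect from the structures alone?

A: The forecaster pictured N6 attacking the methyl carbon inside a ring that would not allow a linear arrangement of nucleophile, carbon and leaving group. It reasoned that such a bent substitution should be costly. The forecaster thought the amino and hydroxy groups on N6 would make that nitrogen a better internal nucleophile and should ease the climb somewhat. It expected the ester bond to be stretched but not yet fully broken, and it expected the cleavage of the bond from nitrogen to the carbonyl carbon to be somewhat past its midpoint.

B: And the height?

A: The calculation gives a barrier above the reactant that comes to 60.1 kcal/mol. On that height: the blind forecast of 58.0 kcal/mol for the barrier came out 2.1 kcal/mol too low.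

B: The other side of the hill?

A: The calculation gives a -16.3 kcal/mol reaction energy. The way back has a 76.4 kcal/mol reverse barrier above the separate products.

B: Now the geometry of the ring.

A: The saddle point shows C5-N6 at 2.15 Å and C5-O7 at 2.09 Å and N6-C4 at 1.54 Å at the transition state. On the methyl-oxygen distance: the forecast of 1.98 Å for C5-O7 came out 0.11 Å too short, which counts as a hit. On the nitrogen-carbonyl distance: the forecast of 1.85 Å for N6-C4 came out 0.31 Å too long.

B: How do the two breaking bonds compare there?

A: In bond order, the bond order of N6-C4 at the transition state, 0.77, is larger than that of C5-O7, 0.39. Accordingly, C5-O7 is further along than N6-C4 at the transition state.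

B: And the position overall?

A: By the calculation, on average the three forming and breaking bonds stand at 44% of their change in bond order at the transition state, and this is a central transition state.

In short: a barrier of 60.1 kcal/mol above the reactant at B3LYP-D3/TZVP; a central transition state.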